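The cyano member: `C[C:9]1=[CH:6][CH2:1][S:8](=O)(=O)[CH2:10][CH:2]=[C:4]1C#N>>C/[C:9]([CH:6]=[CH2:1])=[C:4](\C#N)[CH:2]=[CH2:10].O=[S:8]=O`

The 2-furyl member: `C[C:9]1=[CH:6][CH2:1][S:8](=O)(=O)[CH2:10][CH:2]=[C:4]1c1ccco1>>C/[C:9]([CH:6]=[CH2:1])=[C:4](\c1ccco1)[CH:2]=[CH2:10].O=[S:8]=O`

Each of the two reactions drawn here, read from left to right, is a cheletropic loss of sulfur dioxide from a 2,7-dihydrothiepine 1,1-dioxide to a hexa-1,3,5-triene whose middle double bond is cis along the chain.

The cyano member and the 2-furyl member share one seven-membered ring, built from six carbon atoms and the sulfur atom S8, which carries two oxygen atoms. Going round the ring from S8, the atoms run C1, C6, C9, C4, C2, C10 and back to S8. C1 and C10 are methylene carbons bound to S8, and C6 and C2 each carry one hydrogen. The ring holds two double bonds, C6-C9 and C4-C2, joined through the single bond C9-C4, and C9 bears a methyl group in both members. Two bonds break in the same step, C1-S8 and C10-S8, and S8 leaves with its two oxygen atoms as sulfur dioxide. No new bond forms between atoms that are apart as drawn. Along the carbon chain, C1-C6, C9-C4 and C2-C10 each rise to a double bond, while C6-C9 and C4-C2 each drop to a single bond. The six ring carbons remain as an open chain running from C1 to C10. The one group that is changed sits on C4. The cyano member has a cyano group there, bound through its carbon, and the 2-furyl member has a furan ring, bound through the ring carbon next to the furan oxygen. C4 is bonded to neither carbon that parts from S8: C2 lies between C4 and C10, and C9 and C6 lie between C4 and C1.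

The geometries come from B3LYP-D3(BJ)/def2-SVP for both levels; a gap is called only where it is larger than 1.0 kcal/mol; electronic energy and the gas phase apply to every barrier here; a barrier means, for both members, the height above the reactant at its lowest located minimum.

At M06-2X/def2-TZVP the barrier is 34.8 kcal/mol for the cyano member and 36.4 kcal/mol for the 2-furyl member, a gap of 1.6 kcal/mol with the cyano member as the lower.

At ωB97M-V/def2-TZVP one finds a barrier of 37.7 kcal/mol for the cyano member and of 39.5 kcal/mol for the 2-furyl member; the gap is 1.8 kcal/mol, and the lower barrier is the cyano member's.

With the change of level the cyano member's barrier moves by +2.9 kcal/mol and the 2-furyl member's by +3.1 kcal/mol; the 2-furyl member's barrier less the cyano member's makes a gap of +1.6 kcal/mol before the change and of +1.8 kcal/mol after, a move of 0.2 kcal/mol.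

For the 128 pairs counted in this class, which 92 reactions make up, a single barrier moves by a median of 2.8 kcal/mol, the gap of a pair by a median of 0.1 kcal/mol, signs left aside; eight of ten gaps stay within 0.2 kcal/mol; among the 71 pairs with a called gap at M06-2X/def2-TZVP the order is the same at ωB97M-V/def2-TZVP for 66, the other way round for none and too close to call for 5; this pair is one of those counted.

If a further pair of this class is in question, the gap at M06-2X/def2-TZVP carries over to ωB97M-V/def2-TZVP as it is, within 0.2 kcal/mol in eight cases of ten; the barriers themselves move at least twice as far: 2.8 kcal/mol in the median against 0.1 kcal/mol; what is counted is what the change of level does to a pair's gap, not the error of either level.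

This pair's own move of the gap, 0.2 kcal/mol, lies within the 0.2 kcal/mol that covers eight cases of ten; and the order stands: the lower barrier is the cyano member's at M06-2X/def2-TZVP and at ωB97M-V/def2-TZVP.

How often such an estimate holds was counted on some computed cases of the class; for further cases it may hold less often.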